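`C[S:9][O:2][C:3](C)(C)[C:4]#[C:1]C1CCC1`

The bond C1-S9 has to form and the bond C3-O2 has to break in `C[S:9][O:2][C:3](C)(C)[C:4]#[C:1]C1CCC1>>C[S@@:9](=[O:2])[C:1](C1CCC1)=[C:4]=[C:3](C)C`. The drawing asks for further changes along the chain between them: C4-C3 rises to a double bond, O2-S9 rises to a double bond, and C1-C4 goes from a triple bond to a double bond. The step drawn here, read from left to right, is a [2,3]-sigmatropic rearrangement of a propargylic sulfenate to an allenyl sulfoxide. At the transition state the reacting atoms S9, O2, C3, C4 and C1 form a ring of five atoms.

How high is the barrier to this change? A sceptic asks two things before accepting any figure: which kind of energy is meant, and from which point is it counted? A convention has to stand first: unless the sentence names something else, read every energy as electronic energy at ωB97M-V/def2-TZVP on geometries from B3LYP-D3(BJ)/def2-SVP in the gas phase and every barrier as measured from the reactant at its lowest located minimum. Starting from the bare electronic energy, the calculation gives a 21.6 kcal/mol barrier in electronic energy above the reactant at its lowest located minimum at ωB97M-V/def2-TZVP//B3LYP-D3(BJ)/def2-SVP in the gas phase.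

That figure leaves out every vibration. What happens once zero-point energy enters? With that term included, the step has a 20.4 kcal/mol barrier in electronic energy with zero-point energy above the reactant at its lowest located minimum at ωB97M-V/def2-TZVP//B3LYP-D3(BJ)/def2-SVP in the gas phase.

Enthalpy is the next kind to examine. The enthalpy of activation is the difference in enthalpy between the transition state and the reactant, which adds thermal terms to the zero-point correction. For this step the enthalpy figure is a 20.2 kcal/mol barrier in enthalpy above the reactant at its lowest located minimum at ωB97M-V/def2-TZVP//B3LYP-D3(BJ)/def2-SVP in the gas phase.

Free energy comes next, and it brings two further questions: how are the low modes handled, and which standard state applies? The harmonic treatment yields a 21.8 kcal/mol barrier in free energy (harmonic, 1 atm) above the reactant at its lowest located minimum at ωB97M-V/def2-TZVP//B3LYP-D3(BJ)/def2-SVP in the gas phase. As a check on the kind of energy alone, going from electronic energy to free energy (harmonic, 1 atm) at B3LYP-D3(BJ)/def2-SVP in the gas phase moves the barrier, counted from the reactant at its lowest located minimum, by 0.2 kcal/mol: the two values count as about the same. Treating the low modes after Grimme yields a 20.9 kcal/mol barrier in free energy (low modes after Grimme, 1 atm) above the reactant at its lowest located minimum at ωB97M-V/def2-TZVP//B3LYP-D3(BJ)/def2-SVP in the gas phase.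

The standard state is the last choice to test. Harmonic modes at the molar standard state come to a 21.8 kcal/mol barrier in free energy (harmonic, 1 M) above the reactant at its lowest located minimum at ωB97M-V/def2-TZVP//B3LYP-D3(BJ)/def2-SVP in the gas phase. The Grimme treatment at that standard state comes to a 20.9 kcal/mol barrier in free energy (low modes after Grimme, 1 M) above the reactant at its lowest located minimum at ωB97M-V/def2-TZVP//B3LYP-D3(BJ)/def2-SVP in the gas phase.

One question remains: where does the count begin? Every figure so far starts at the reactant at its lowest located minimum. The end of the path offers a starting point of its own, and from there the saddle point stands at a 21.6 kcal/mol barrier in electronic energy above the minimum at the reactant end of the path at ωB97M-V/def2-TZVP//B3LYP-D3(BJ)/def2-SVP in the gas phase.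

Where does the step lead?

The two ends show a 7.2 kcal/mol reaction energy in electronic energy between the minima at the two ends of the path at B3LYP-D3(BJ)/def2-SVP in the gas phase.

The step ends with a -0.6 kcal/mol reaction energy in electronic energy between the minima at the two ends of the path at ωB97M-V/def2-TZVP//B3LYP-D3(BJ)/def2-SVP in the gas phase.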